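At the reactant end of the path stand two partners, `C/C=[NH+]\[O-]` and `CC(=O)C(N)=O`. The whole step, with labels on the reacting atoms, is `C/[CH:9]=[NH+:2]\[O-:5].C[C:4](=O)[C:7](N)=O>>C[C:4](=O)[O:5][NH:2][CH:9](C)[C:7](N)=O`. What can be read off these drawings? In the first partner C9 bears a methyl group and is doubly bonded to N2; N2 carries a formal positive charge, and O5, bonded to it, a formal negative one. In the second partner two carbonyl carbons are joined to each other: C4, which bears a methyl group, and C7, which bears an amino group. On the product side C7 is bonded to C9 and C4 is bonded to O5, with the nitrogen-oxygen link still in place.

Comparing the two sides gives the ledger. C9-C7 forms. C4-O5 forms. C4-C7 breaks. C9-N2 drops to a single bond. That makes two bonds formed and one broken. So the amide group has moved from C4 to C9, and the acetyl group has moved onto O5.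

What has to be known beyond that ledger? Where on the path does the transition state lie? How high does it stand? Do the bonds change together or one after the other? None of these can be read from the drawings, so each has to wait for its number.

A careful reader also asks what the numbers are counted in. Energies are given in electronic energy at B3LYP-D3(BJ)/def2-SVP in the gas phase, unless something else is named, and a barrier is counted from the complex of the two partners. Likewise, by bond order is meant the Wiberg bond order in the IAO basis.

The atoms to inspect on the path are C4 and C7, with the three bonds that meet there: C4-C7, C4-O5 and C9-C7. What do those three look like in the middle of the stretch? 50% into the stretch of the path in which the bonds change, the electronic energy at B3LYP-D3(BJ)/def2-SVP in the gas phase stands at 52.1 kcal/mol above the complex of the two partners; C9-C7 is 2.26 Å long (bond order 0.20), C4-O5 is 1.70 Å long (0.54), C4-C7 is 1.94 Å long (0.54).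

Is that point the summit? Where, then, is the summit? In the calculation, the transition state comes at 56% of the stretch of the path in which the bonds change. How is that position to be graded? Judged by how far the bond changes have come, the transition state is central. At the transition state the reacting atoms form a ring of five atoms: C9, N2, O5, C4 and C7.

What does it cost to reach that summit? The step has a barrier of 53.5 kcal/mol in electronic energy above the complex of the two partners at B3LYP-D3(BJ)/def2-SVP in the gas phase. Does that figure hang on one functional? Beside it stands a barrier of 54.9 kcal/mol in electronic energy above the complex of the two partners at ωB97M-V/def2-TZVP//B3LYP-D3(BJ)/def2-SVP in the gas phase.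

Now the question of sequence, which needs its own answer. Do the bonds change together or one after the other? Along the path the bonds change in one stage. And where does each of the three bonds stand on that stretch? C9-C7 is half changed at 65% of the stretch of the path in which the bonds change; C4-O5 is half changed at 49% of that stretch; C4-C7 is half changed at 55% of that stretch.

One more look at the molecule is needed, on the far side of the summit. What remains of C4-C7 there, and what has become of C4-O5 and C9-C7? 73% into the stretch of the path in which the bonds change, the electronic energy at B3LYP-D3(BJ)/def2-SVP in the gas phase stands at 42.2 kcal/mol above the complex of the two partners; C9-C7 is 1.98 Å long (bond order 0.61), C4-O5 is 1.53 Å long (0.81), C4-C7 is 2.21 Å long (0.17). The point at 73% of that stretch is not the path's end: its energy stands 55.7 kcal/mol above the minimum at the product end of the path. The step as a whole carries a -13.5 kcal/mol reaction energy in electronic energy between the minima at the two ends of the path at B3LYP-D3(BJ)/def2-SVP in the gas phase.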